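Study notes, for later me. Reactant end: the two partners, each still as drawn. The whole step, with labels on the reacting atoms: `CC(=O)N[c:2]1nc[cH:9][n:1][n:8]1.Fc1ccc([C:4]#[CH:3])cc1>>CC(=O)N[c:2]1nc[cH:9][c:4](-c2ccc(F)cc2)[cH:3]1.[N:1]#[N:8]`.

On the left stands a six-membered ring with three nitrogens, `CC(=O)N[c:2]1nc[cH:9][n:1][n:8]1`. N1 and N8 are neighbours in that ring, C9 is bonded to N1, and C2 is bonded to N8 and carries the acetylamino group. The other ring nitrogen sits between C2 and an unlabelled ring carbon, and that carbon is bonded to C9. The partner is `[CH:3]#[C:4]c1ccc(F)cc1`, a terminal alkyne: C3 carries the hydrogen, C4 carries the fluorophenyl ring. Read across the arrow, C2-C3 and C9-C4 are new bonds, and C2-N8 and N1-C9 break. N1 and N8 leave as dinitrogen, and C3 and C4 take their place in the ring, which then carries the acetylamino group on C2 and the fluorophenyl ring on C4.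

As drawn, from left to right, this step is a Diels-Alder reaction of a triazine or pyridazine with an alkyne in which dinitrogen leaves in the same kinetic step. From the saddle point the path followed at this level leads down to the aromatic ring and dinitrogen and passes the bicyclic adduct's geometry without stopping at a minimum.

Conventions for these notes: read every energy as electronic energy at B3LYP-D3(BJ)/def2-SVP in the gas phase unless the sentence names something else, and every barrier as measured from the complex of the two partners. Also, by bond order is meant the Wiberg bond order in the IAO basis, by charge the IAO charge.

The atoms to look at are the pairs C2 and C3, C9 and C4, and then the two ring bonds C2-N8 and N1-C9. 1% into the stretch of the path in which the bonds change, the electronic energy at B3LYP-D3(BJ)/def2-SVP in the gas phase stands at 23.8 kcal/mol above the complex of the two partners; C2-C3 is 2.41 Å long (bond order 0.10), C9-C4 is 2.49 Å long (0.08), C2-N8 is 1.36 Å long (1.29), N1-C9 is 1.35 Å long (1.41).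

How high is the barrier? The calculation finds a barrier of 33.7 kcal/mol in electronic energy above the complex of the two partners at B3LYP-D3(BJ)/def2-SVP in the gas phase. Beside it stands a barrier of 34.0 kcal/mol in electronic energy above the complex of the two partners at ωB97M-V/def2-TZVP//B3LYP-D3(BJ)/def2-SVP in the gas phase.

Where does the transition state lie? The transition state is reached at 17% of the stretch of the path in which the bonds change. At the transition state the four forming and breaking bonds stand, on average, at 21% of their change in bond order; under 40% counts as early and over 60% as late, so it is early; the per cent of the stretch measures something else, the place on the way.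

Which of the two breaking bonds has come further at that saddle point? At the transition state, N1-C9 and C2-N8 are about equally far along.

Do the four bonds change together or one after the other? Along the path C2-C3 and C9-C4 change together, and along the path N1-C9 and C2-N8 change together. Across the two pairs, along the path C2-N8 lags behind C2-C3, and along the path C9-C4 changes before N1-C9. Bond by bond, C2-C3 reaches half of its change at 26% of the stretch of the path in which the bonds change, and C9-C4 reaches half of its change at 29% of that stretch. For the ring bonds, C2-N8 reaches half of its change at 72% of that stretch, and N1-C9 reaches half of its change at 72% of that stretch. The path runs in two stages through a single transition state, with no minimum between them.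

The bonds to look at now are C2-N8 and N1-C9. 98% into the stretch of the path in which the bonds change, the electronic energy at B3LYP-D3(BJ)/def2-SVP in the gas phase stands at 40.0 kcal/mol below the complex of the two partners; C2-C3 is 1.42 Å long (bond order 1.29), C9-C4 is 1.42 Å long (1.31), C2-N8 is 2.19 Å long (0.13), N1-C9 is 2.20 Å long (0.14).

From the point at 98% of that stretch the energy has 47.7 kcal/mol yet to fall to the minimum at the product end of the path. The calculation gives a reaction energy in electronic energy between the minima at the two ends of the path at B3LYP-D3(BJ)/def2-SVP in the gas phase that comes to -87.7 kcal/mol.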